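`C[N-:5]/[NH+:9]=[N:8]\O.[CH4:2]`

Let us begin with a ring of five atoms: C2, N5, N9, N8 and H2. These are the atoms in which all the bond changes of this step take place, and they come from two molecules. Here is the reaction as drawn: `C[N-:5]/[NH+:9]=[N:8]\O.[CH4:2]>>C[N:5]([NH:9][NH:8]O)[CH3:2]`.

Read the left side with me. One molecule, `C[N-:5]/[NH+:9]=[N:8]\O`, is a chain of three nitrogens. N5 carries a methyl group and a negative formal charge. N9 carries a hydrogen and a positive formal charge, and it is joined by a double bond to N8, which bears the hydroxy group. The other molecule, `[CH4:2]`, is plain methane, and its carbon is C2, with H2 as one of its four hydrogens.

Now the right side, `C[N:5]([CH3:2])[NH:9][NH:8]O`. What has happened to the atoms? C2 is now a methyl carbon on N5, so N5 holds two methyl groups. The former H2 sits on N8, next to the hydroxy group. The two formal charges of the left side are gone. Which bonds does that take? C2-N5 forms, N8-H2 forms and C2-H2 breaks. That makes two bonds formed and one broken, and N9-N8 drops to a single bond.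

That leaves you with two open questions. Where along the path does the transition state lie? And do the bonds change together or one after the other?

We need our conventions in place. The level is B3LYP-D3(BJ)/def2-SVP in the gas phase and the energies are given in electronic energy, unless something else is named; a barrier is counted from the complex of the two partners. Also, bond orders are Wiberg bond orders in the IAO basis.

Now walk along the path from the reactant end. Watch H2 and its two neighbours C2 and N8, and watch the distance from C2 to N5. On the climb, at 26% of the stretch of the path in which the bonds change the electronic energy at B3LYP-D3(BJ)/def2-SVP in the gas phase is 49.3 kcal/mol above the complex of the two partners, with C2-N5 at 2.42 Å (bond order 0.15), N8-H2 at 1.53 Å (0.19), C2-H2 at 1.16 Å (0.77).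

Where, then, is the top of the climb? The transition state comes at 37% of the stretch of the path in which the bonds change. And how do you place that top when you look at the bonds themselves? Judged by how far the bond changes have come, the transition state is central. What does it cost to reach it? The calculation gives a barrier of 58.6 kcal/mol in electronic energy above the complex of the two partners at B3LYP-D3(BJ)/def2-SVP in the gas phase. Right beside it stands a barrier of 60.4 kcal/mol in electronic energy above the complex of the two partners at ωB97M-V/def2-TZVP//B3LYP-D3(BJ)/def2-SVP in the gas phase.

Now your second question. Is this one event or a sequence of events? The path runs in one stage. Look at the two bonds at H2: N8-H2 reaches half of its change at 35% of the stretch of the path in which the bonds change, and C2-H2 reaches half of its change at 35% of that stretch. Then turn to the new bond at N5: C2-N5 reaches half of its change at 42% of that stretch. One more comparison concerns the top of the climb. At the transition state, C2-N5 is less advanced than N8-H2.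

Keep your eye on the same three bonds and go on past the top. Look at H2 once more, and at the gap that remains between C2 and N5. On the other side of the top, at 75% of the stretch of the path in which the bonds change the electronic energy at B3LYP-D3(BJ)/def2-SVP in the gas phase is 38.3 kcal/mol above the complex of the two partners, with C2-N5 at 2.07 Å (bond order 0.80), N8-H2 at 1.02 Å (0.85), C2-H2 at 1.90 Å (0.06).

Mark that point: the point at 75% of that stretch is not the path's end: its energy stands 48.0 kcal/mol above the minimum at the product end of the path. The step as a whole has a reaction energy in electronic energy between the minima at the two ends of the path at B3LYP-D3(BJ)/def2-SVP in the gas phase that comes to -9.7 kcal/mol.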